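The reaction as drawn is `c1nc2ccc(cc2c(c1/[CH:3]=[CH:4]/C(=O)O)C1CC1)O[C@H](c1c(cccc1Cl)Cl)C.[cH:7]1[cH:2]o[cH:9][cH:6]1>>C1CC1c1c([C@@H:3]2[C@H:2]3[CH:7]=[CH:6][C@H:9](O3)[C@H:4]2C(O)=O)cnc2ccc(cc21)O[C@@H](C)c1c(Cl)cccc1Cl`. On the left stand two molecules. In the substrate the alkene C3-C4 carries a carboxylic acid group on C4 and a quinoline ring on C3, and the ring carbon beside that attachment bears a cyclopropyl group. The furan is a five-membered ring in which the oxygen joins C2 to C9, with C7 and C6 completing the ring. On the right, C3-C2 and C4-C9 are new bonds. The oxygen now bridges C2 and C9, C3-C4 drops to a single bond, and C7-C6 becomes a double bond. This is a Diels-Alder reaction.

The forecaster was shown the structures, the bonds that change, the method and what was asked, but no number. The forecaster reasoned that furan would be a poor diene because the reaction would give up the stabilisation of its ring. The forecaster judged the alkene to be only moderately activated by the carboxylic acid group. The disubstituted double bond was thought to add to the difficulty. The forecaster assumed that the cyclopropyl group would twist the quinoline ring out of conjugation at the saddle point, and that this lost conjugation would add a further cost. The forecaster reasoned that counting from the bound partners would add their lost attraction. The forecaster concluded that all of these costs would enter the barrier.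

On the lengths, the forecaster reasoned that the carboxylic acid group would polarise the alkene and make the beta carbon C3 its electrophilic end. The forecaster expected the largest coefficient of the acceptor orbital there. The electron-rich alpha carbon C2 should therefore bond ahead of C9, and C3-C2 should be shorter than C4-C9. The forecaster judged that the quinoline ring would leave this polarisation in place. The forecaster expected a moderate gap between the two lengths. The forecaster assumed a fairly late transition state for furan, so the forming bonds should be relatively short.

Behind both energies and geometries stands OrbMol v2, which is a neural network potential. The potential was built to copy ωB97M-V/def2-TZVPD. Energies and geometries both carry a correction from a small network taught on like steps at the potential's target DFT level. Throughout what comes next, barriers are counted from the complex of the two partners, in gas-phase electronic energy. For the union of the substrate and the furan, the calculation arrives at a barrier of 25.9 kcal/mol; the blind forecast of 27.0 kcal/mol for the barrier came out 1.1 kcal/mol too high. The two sides of the step differ by a reaction energy of -3.6 kcal/mol from the first minimum to the last. A single conformer and arrangement of the partners was followed, and a lower one is not ruled out.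

The product has C3-C2 at 1.57 Å at the product end of the path and a C4-C9 distance of 1.57 Å at the product end of the path. The charges and the Wiberg bond orders come from GFN2-xTB. The two forming bonds appear as C3-C2 with a bond order of 0.41 at the transition state and C4-C9 with a bond order of 0.33. The alkene of the substrate contributes C3-C4 with a bond order of 1.37. Around the furan ring the saddle point has C2-C7 with a bond order of 1.29, C7-C6 with a bond order of 1.56 and C6-C9 with a bond order of 1.30.

The optimised transition state has C3-C2 of length 2.05 Å at the transition state; the guess of 2.08 Å for C3-C2 came out 0.03 Å too long. On the other side of the furan, the same structure has C4-C9 of length 2.16 Å at the transition state; the guess of 2.36 Å for C4-C9 ended up 0.20 Å too long. The carbonyl group on the alkene lies under the diene (endo), and the other approach is not told here.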